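The bonds to be made and broken in `C[C:9]#[N+:7][CH2-:8].CS[CH:3]=[CH2:1]>>CS[C@@H:3]1[C:9](C)=[N:7][CH2:8][CH2:1]1` can be read from its labels. As drawn, from left to right, this step is a 1,3-dipolar cycloaddition of a nitrile ylide to an alkene. The ylide `[CH2-:8][N+:7]#[C:9]C` has a methylene end, C8, with the formal negative charge; C8 is bonded to N7, which has the formal positive charge, and N7 is joined by a triple bond to C9, which bears a methyl group. The alkene `[CH2:1]=[CH:3]SC` is methyl vinyl sulfide: C3 bears the methylthio group and one hydrogen, and C1 is a methylene end. Two bonds form, C9-C3 and C8-C1, and none breaks. C3-C1 drops to a single bond, and the carbon-nitrogen triple bond of the ylide stands as a double bond in the product. The product `CS[C@H:3]1[CH2:1][CH2:8][N:7]=[C:9]1C` is a neutral five-membered cyclic imine with nitrogen as its one ring heteroatom. In it, C3 is a stereocentre, bearing hydrogen, the methylthio group, C9 and C1. The comparison is of electronic energies in the gas phase; a reaction energy is the difference between the separate, relaxed molecules of the two sides; only the level of the energy changes: the geometries are those of B3LYP-D3(BJ)/def2-SVP. This step's reaction energy reads -71.7 kcal/mol at B3LYP-D3(BJ)/def2-SVP and -66.3 kcal/mol at B3LYP-D3(BJ)/def2-TZVP, a shift of +5.4 kcal/mol. Within the class, over 262 counted steps, the median shift is +4.9 kcal/mol and eight of ten fall between +4.1 kcal/mol and +5.8 kcal/mol; this step, one of those counted, lies inside that span. On a further step of the class, add 4.9 kcal/mol to the value at B3LYP-D3(BJ)/def2-SVP, and the result estimates its reaction energy at B3LYP-D3(BJ)/def2-TZVP, with a margin of 0.9 kcal/mol, that span's farthest reach from its median; it is the shift's spread that the margin measures: how near either level comes to the true value is another matter. Applied to this step, the rule turns -71.7 kcal/mol into -66.8 kcal/mol (plus 4.9 kcal/mol); the value computed at B3LYP-D3(BJ)/def2-TZVP is -66.3 kcal/mol, a gap of 0.5 kcal/mol, inside the margin. This step's reaction energy is better taken from ωB97M-V/def2-TZVP, which on the same geometries gives -77.5 kcal/mol.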